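`N#Cc1cccc([C:8](=[O:5])[N-:7][N+:4]#[C:9]c2ccccc2)c1`

The bonds to make and break all lie among C8, O5, N7, N4 and C9 in `N#Cc1cccc([C:8](=[O:5])[N-:7][N+:4]#[C:9]c2ccccc2)c1>>N#Cc1cccc(-[c:8]2[o:5][c:9](-c3ccccc3)[n:4][n:7]2)c1`. The step drawn here, read from left to right, is a ring closure of an N-acyl nitrile imine to a 1,3,4-oxadiazole.

Start with the reactant: a single open chain, neutral overall, with two formal charges on neighbouring atoms. C8 is a carbonyl carbon, double-bonded to O5 and single-bonded to N7. Its third substituent is a benzene ring carrying a cyano group meta to the point where C8 is attached. N7 bears the formal negative charge, has C8 and N4 as its two neighbours, and carries no hydrogen. N4 bears the formal positive charge and is triple-bonded to C9. C9 has two neighbours: N4 and an unsubstituted phenyl ring.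

One bond has to be made: C9-O5 forms. Nothing breaks outright as drawn. Three other bonds change their order. Writing the product with alternating single and double bonds, C8-O5 drops to a single bond, N7-C8 rises to a double bond, and C9-N4 goes from triple to double.

What is new in the product is a five-membered ring made of O5, C8, N7, N4 and C9, with both formal charges gone. O5 now bridges C8 and C9, C8 still bears the cyano-substituted ring, and C9 still bears the phenyl ring. The cyano group takes no part in any of the bonds that change.

Barriers from the reactant at its lowest located minimum, in electronic energy, in the gas phase, on geometries optimised at B3LYP-D3(BJ)/def2-SVP. The barrier of this step: 6.9 kcal/mol at B3LYP-D3(BJ)/def2-SVP; 6.7 kcal/mol at B3LYP-D3(BJ)/def2-TZVP; the move, -0.2 kcal/mol. That move has a median of -0.2 kcal/mol in its class (97 steps computed alike) and runs from -0.9 kcal/mol to -0.1 kcal/mol in eight of ten: this step lies inside that span. Between B3LYP-D3(BJ)/def2-SVP and B3LYP-D3(BJ)/def2-TZVP the class's median move is small, -0.2 kcal/mol: on a next step of this class computed alike it is the allowance that counts: 0.7 kcal/mol around the barrier at B3LYP-D3(BJ)/def2-SVP with the median added, as in eight of ten or more of these steps. For this step the sum is 6.7 kcal/mol and the barrier at B3LYP-D3(BJ)/def2-TZVP 6.7 kcal/mol: 0.0 kcal/mol apart, within the allowance; with nothing added the two barriers lie 0.2 kcal/mol apart; this step is one of the 97 steps counted.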